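In `C/[CH:3]=[C:5](/C)[CH:4]=[O:1]>>C[CH:3]1[CH:4]2[O:1][C:5]21C` the bonds to make are C4-C3 and C5-O1, while C5-C3 and C4-O1 each drop to a single bond. In this step, as in every member of its class, a carbon-carbon bond forms, a carbon-oxygen bond forms, a carbon-carbon double bond becomes a single bond and a carbon-oxygen double bond becomes a single bond; the members are steps that start from one molecule, all from a public data set and recomputed here. The sorting looks at the changing bonds and at which of them share an atom, at nothing beyond in the molecule; the members hold up to 9 non-hydrogen atoms. The reactant is an open-chain unsaturated aldehyde of five carbons. C4 is the aldehyde carbon, carrying one hydrogen and doubly bonded to O1. C5, the alkene carbon joined to C4, carries a methyl group. C3, the other alkene carbon, carries a methyl group and one hydrogen. One molecule goes in, and the product is an isomer of it. At the saddle point C3, C4, C5 and O1 stand in a ring of four atoms. The product is a fused bicycle of two three-membered rings, one all carbon and one holding the oxygen, and the rings share C4 and C5. C3 now bears C4, C5, a methyl group and a hydrogen; C4 bears O1, C3, C5 and a hydrogen; C5 bears O1, C3, C4 and a methyl group; O1 is an ether oxygen on C4 and C5. Geometries from B3LYP-D3(BJ)/def2-SVP; on them electronic energies in the gas phase, barriers from the minimum at the reactant end of the path. This step's barrier reads 92.6 kcal/mol at B3LYP-D3(BJ)/def2-SVP and 91.8 kcal/mol at ωB97M-V/def2-TZVP, a move by -0.8 kcal/mol. Among the 118 steps of its class computed alike the median move is -2.7 kcal/mol; between -4.7 kcal/mol and -1.2 kcal/mol lie eight of ten: this step lies over the upper end of that span. For a next step of this class computed alike, add the class's median to its barrier at B3LYP-D3(BJ)/def2-SVP and allow 2.0 kcal/mol either way for the barrier at ωB97M-V/def2-TZVP: in the class itself that held for eight of ten or more of the steps. This step's own barriers, 92.6 kcal/mol at B3LYP-D3(BJ)/def2-SVP and 91.8 kcal/mol at ωB97M-V/def2-TZVP, differ by 0.8 kcal/mol; the class's median added gives a sum of 89.9 kcal/mol, 1.9 kcal/mol away: within the allowance; for this one step adding the median widens the miss; that allowance is the span's longer side from the median: a step can lie beyond the end nearer the median and within the allowance. The 118 steps counted include this step.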